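Let us put the two molecules on the board as drawn. The acetoxy member is `CC(=O)O/[CH:8]=[CH:9]/[O:6][CH2:3][CH:2]=[CH2:7]>>CC(=O)O[C@@H:8]([CH2:7][CH:2]=[CH2:3])[CH:9]=[O:6]`, and the methylthio member is `CS/[CH:8]=[CH:9]/[O:6][CH2:3][CH:2]=[CH2:7]>>CS[C@H:8]([CH2:7][CH:2]=[CH2:3])[CH:9]=[O:6]`. The six reacting atoms run C8, C9, O6, C3, C2, C7 in both. C8 and C9 share one double bond, O6 joins C9 to C3, and C7 is the methylene end of the other double bond. The new bond C8-C7 closes the ring, and O6-C3 breaks.

The one group we have changed stands on C8, directly on an atom that receives a new bond. In the acetoxy member an oxygen joins that group to C8, and in the methylthio member a sulfur does.

From these structures the forecaster pictured the vinyl half taking on negative and radical-like character, and it judged the group on C8 by how well it would tolerate that. The forecaster expected the acetoxy oxygen to comfort the reactant through its lone pair and to be a mismatch at a carbon acquiring negative charge. The forecaster reasoned that sulfur would comfort the reactant less and would support such a carbon well. It concluded that the methylthio member should have the lower barrier, and it guessed a size for the gap.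

The level is ωB97M-V/def2-TZVP//B3LYP-D3(BJ)/def2-SVP in the gas phase and the energies are given in electronic energy, unless something else is named; a barrier is counted from the reactant at its lowest located minimum. The blind forecast that the methylthio member would have the lower barrier does not hold: the barrier in electronic energy above the reactant at its lowest located minimum at ωB97M-V/def2-TZVP//B3LYP-D3(BJ)/def2-SVP in the gas phase for the acetoxy member, 29.2 kcal/mol, is lower than that for the methylthio member, 32.9 kcal/mol. On the size of the difference, the blind forecast of 2.0 kcal/mol for the gap by which the methylthio member would lie below the other, both barriers taken in electronic energy above the reactant at its lowest located minimum at ωB97M-V/def2-TZVP//B3LYP-D3(BJ)/def2-SVP in the gas phase, came out 5.7 kcal/mol too large.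

Across the pair, the barrier in electronic energy above the reactant at its lowest located minimum at ωB97M-V/def2-TZVP//B3LYP-D3(BJ)/def2-SVP in the gas phase of the acetoxy member lies 3.7 kcal/mol below that of the methylthio member.

Now we draw each transition state and take up the two bonds that define the step, C8-C7 at the atom carrying the group and O6-C3 across the ring. The bond orders are of Wiberg's kind, in the IAO basis and the charges are IAO charges, at B3LYP-D3(BJ)/def2-SVP. On the acetoxy side of the board, at the transition state of the acetoxy member, O6-C3 is further along than C8-C7. On the methylthio side, at the transition state of the methylthio member, O6-C3 is further along than C8-C7. We then set the two drawings next to each other, and the two members are about the same in the share of its change in bond order that C8-C7 has made, the share of its change in bond order that O6-C3 has made, the charge on O6, the charge on C3 and the charge on C7, all at the transition state. As for position on the path, the transition state is central in both members.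

The atom we have left to look at is C8, the carrier of the varied group. The charge on C8 at the transition state of the methylthio member, -0.29 e, is more negative than that at the transition state of the acetoxy member, 0.01 e.

Next we go to where the step ends. Both members end as aldehydes, `[CH2:3]=[CH:2][CH2:7][C@@H:8]([CH:9]=[O:6])OC(C)=O` and `[CH2:3]=[CH:2][CH2:7][C@H:8]([CH:9]=[O:6])SC`, with C9 and O6 in the carbonyl group. The reaction energy in electronic energy between the separate, relaxed molecules of the two sides at ωB97M-V/def2-TZVP//B3LYP-D3(BJ)/def2-SVP in the gas phase for the acetoxy member, -21.4 kcal/mol, is lower than that for the methylthio member, -18.4 kcal/mol.

To finish, the barrier in electronic energy above the reactant at its lowest located minimum at B3LYP-D3(BJ)/def2-SVP in the gas phase for the methylthio member, 26.5 kcal/mol, is higher than that for the acetoxy member, 23.7 kcal/mol.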